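I look at `[H]/N=[C:7](\N)[c:5]1[cH:2]c(C)[cH:3][nH:1]1` and at what it turns into, `[H]/N=C(\N)[N@@H+]1[C-]=CC(C)=C1`. The forecaster thought at once of a shift of one carbon group between two neighbouring ring atoms. I go through it the same way.

What do the structures say? C7 is the amidine carbon. In the reactant it hangs on the ring carbon C5. In the product it hangs on the ring nitrogen N1. N1 and C5 are neighbours in the five-membered ring. So N1-C7 forms and C5-C7 breaks. No hydrogen moves. N1 keeps its hydrogen and is drawn with a positive charge. C5 is left bare and is drawn with a negative charge. The three reacting atoms, N1, C5 and C7, make a ring of three atoms at the transition state.

Now the forecast. The forecaster pictured C7 bridging the two ring atoms and sharing electron density with both. It reasoned that nothing in a neutral ring would push such a migration forward. The forecaster argued that the lone pair on nitrogen should already be committed to the ring's pi system. It thought that the ring would give up its cyclic delocalisation along the way. The forecaster judged that a product with opposite charges on adjacent atoms should lie well above the reactant. From that it inferred that the transition state should look like the product, and it expected it to be late. The new bond to nitrogen was expected to be close to made, and the old bond to carbon was expected to be well stretched. For the barrier, the forecaster reasoned that three costs would combine: the lost delocalisation, the three-centre bridge and the separation of charge. It expected a climb above that of ordinary thermal rearrangements.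

Geometry comes next. I ask where C7 stands at the saddle point. The calculation gives N1-C7 at 1.70 Å and C5-C7 at 1.99 Å at the transition state. For reference, the old bond starts with C5-C7 at 1.47 Å at the reactant end of the path. The new bond ends with N1-C7 at 1.50 Å at the product end of the path. The saddle point has a single imaginary frequency of 549i cm-1. As for the course of the path, the path runs in one stage.

How far have the two bonds changed? A convention is needed here: the charges are IAO charges and the bond orders are of Wiberg's kind, in the IAO basis, at B3LYP-D3(BJ)/def2-SVP. With that settled, the calculation gives an N1-C7 bond order of 0.57 at the transition state and a C5-C7 bond order of 0.35. As an average, the two forming and breaking bonds have made 66% of their change in bond order on average. The calculation also gives a synchronicity of 0.99 at the transition state.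

Where does the charge go? I check C5, the atom that is drawn negative in the product. The calculation gives a charge of 0.03 e on C5 at the reactant end of the path. At the saddle point it gives a charge of -0.25 e on C5 at the transition state. I check the migrating carbon as well. It carries a charge of 0.35 e on C7.

Now the energy. The convention once: barriers are counted from the minimum at the reactant end of the path; unless something else is named they are given in electronic energy, in the gas phase, at ωB97M-V/def2-TZVP//B3LYP-D3(BJ)/def2-SVP. The climb comes out as a barrier of 101.1 kcal/mol in electronic energy above the minimum at the reactant end of the path at ωB97M-V/def2-TZVP//B3LYP-D3(BJ)/def2-SVP in the gas phase. The far end of the path comes with a reaction energy of 80.6 kcal/mol in electronic energy between the minima at the two ends of the path at ωB97M-V/def2-TZVP//B3LYP-D3(BJ)/def2-SVP in the gas phase. I check the other functionals on the same geometry: the same saddle point gives a barrier in electronic energy above the minimum at the reactant end of the path in the gas phase of 103.9 kcal/mol at B3LYP-D3(BJ)/def2-SVP, 101.7 kcal/mol at M06-2X/def2-TZVP and 101.1 kcal/mol at ωB97M-V/def2-TZVP.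

Item by item, then. On the new bond: the blind forecast of 1.60 Å for N1-C7 at the transition state came out 0.10 Å too short, which counts as a hit. On the old bond: the forecast of 2.00 Å for C5-C7 came out 0.01 Å too long, which counts as a hit. On the position along the path: the blind forecast that the transition state would be late holds: the transition state is late. On the height: the blind forecast of 65.0 kcal/mol for the barrier in electronic energy above the minimum at the reactant end of the path at ωB97M-V/def2-TZVP//B3LYP-D3(BJ)/def2-SVP in the gas phase came out 36.1 kcal/mol too low.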